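In `CC(C)C[S@@:6](=O)[O:8][CH2:4][CH:1]=[CH2:5]>>CC(C)C[S@:6](=O)([CH2:5][CH:1]=[CH2:4])=[O:8]`, what does it take to make C5-S6 and break C4-O8?

As drawn, from left to right, this step is a [2,3] rearrangement of an allyl sulfinate to an allyl sulfone.

Let us take it slowly, from the drawing. C5-S6 is the new bond, and C4-O8 is the bond that is lost. In the reactant, S6 is bonded to the methylene carbon of an isobutyl group, to a doubly bonded oxygen, and to O8 on a single bond. O8 carries the allyl chain at C4, a methylene carbon. C1 is the middle carbon of that chain and bears one hydrogen, and C5 is the terminal methylene carbon, doubly bonded to C1. The chain has no further substituent. In the product, S6 also carries C5 as a neighbour. Along the chain, C5-C1 drops to a single bond and C1-C4 rises to a double bond, which makes C4 the terminal methylene carbon. O8-S6 rises to a double bond, and S6 then carries two doubly bonded oxygens. At the saddle point, the reacting atoms form a ring of five atoms.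

No structure was relaxed in a solvent model: each such model acts on the gas-phase geometries as they are; the barriers told here are electronic energies, all at B3LYP-D3(BJ)/def2-SVP; each barrier stands above the reactant at its lowest located minimum. This step has a barrier of 34.3 kcal/mol in the gas phase and one of 31.4 kcal/mol in a conductor-like polarizable continuum model of acetonitrile, and the shift is -2.9 kcal/mol. Looking at all 96 counted steps of this class, the shifts centre on a median of -3.2 kcal/mol, with eight of ten inside -4.4 kcal/mol to -2.5 kcal/mol; this step belongs to those counted and lies within that span. When a further step of the class is taken up, take 3.2 kcal/mol off its barrier in the gas phase to estimate the one in the conductor-like model of acetonitrile, the margin being 1.2 kcal/mol, the farthest that the span runs from its median; the margin takes up the spread of the shift: how near a continuum model comes to a real solvent is another matter. Carried out on this step, the rule gives 34.3 kcal/mol less 3.2 kcal/mol, that is 31.1 kcal/mol; the barrier computed in the conductor-like model of acetonitrile is 31.4 kcal/mol; the two lie 0.3 kcal/mol apart, inside the margin; without the 3.2 kcal/mol of the rule the gap is 2.9 kcal/mol.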